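What does the transition state of the step below look like, and how high does it stand? The structures come first. The reaction as drawn is `CC(C)(c1cc(-c2coc3cc(O)cc(O)c3c2=O)c(O)cc1O)[CH:6]=[CH2:9].C1CCC([C:7]#[N+:8][O-:3])CC1>>CC(C)(c1cc(-c2coc3cc(O)cc(O)c3c2=O)c(O)cc1O)[C@H:6]1[CH2:9][C:7](C2CCCCC2)=[N:8][O:3]1`. The reaction is a cycloaddition of a nitrile oxide to a terminal alkene.

Read the drawing atom by atom. In the substrate, C6 and C9 are the two alkene carbons. C9 is a methylene end that carries only hydrogens. C6 carries one hydrogen and a quaternary carbon, and that carbon holds two methyl groups and a benzene ring bearing two hydroxyl groups and a second ring system. In the cyclohexyl nitrile oxide, C7 bears the cyclohexyl ring and is triply bonded to N8. N8 has a formal positive charge and O3 a formal negative charge.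

Two bonds form: C9-C7 and C6-O3. The product holds a new five-membered ring. C9-C6 becomes a single bond. C7-N8 is drawn triple on the reactant side and double on the product side.

The drawing leaves several things open. How long are the new bonds at the saddle point? How much bonding do they carry there, and how much remains in the bonds of the reactants? Which partner gives up charge? And what does all this cost? The neural network potential OrbMol v2 gave both geometries and energies. The potential was trained to match ωB97M-V/def2-TZVPD. A small network trained on like steps at the potential's target DFT level corrected both geometries and energies.

Take the lengths. The computed structure has a C9-C7 separation of 2.18 Å and C6-O3 at 2.35 Å in the transition state. Beside those stand C9-C7 at 1.50 Å at the product end of the path and C6-O3 at 1.45 Å in the path's last minimum.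

Lengths place the atoms, but what of the bonding between them? For this question, GFN2-xTB provided charges and Wiberg bond orders. The two new bonds carry a C9-C7 bond order of 0.25 at the saddle point and a C6-O3 bond order of 0.17. Beside them, the computation finds a C9-C6 bond order of 1.71, a C7-N8 bond order of 2.12 and an N8-O3 bond order of 1.35.

Which way does charge move between the partners? In the calculation, the substrate has given up electron density at the saddle point, and the cyclohexyl nitrile oxide has taken up electron density at the transition state.

Only now comes the height. For the energies, the zero is the isolated molecules, in gas-phase electronic energy. The climb to this transition state comes out as a barrier of 10.9 kcal/mol. The barrier is that of a single starting conformer.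

Where does the step finish? It closes with an energy of reaction of -52.3 kcal/mol, between the separate, relaxed molecules of the two sides.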